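What has to happen to the bonds in `C[C:3](=O)[O:5]/[C:9](C)=[CH:7]\[C:2](c1cc(F)cc(F)c1)=[O:1]>>C[C:3](=O)[O:1]/[C:2](c1cc(F)cc(F)c1)=[CH:7]\[C:9](C)=[O:5]`, and how much does its barrier depend on the kind of calculation?

Start with the bonds that have to be made and broken. O1-C3 has to form and O5-C3 has to break. Those two carry the acetyl group across, and four further bonds change in the chain between its two oxygens. As drawn, from left to right, this step is a 1,5-shift of an acyl group between the two oxygens of an enol ester of a 1,3-dicarbonyl compound.

Now the reactant. Its chain runs O1, C2, C7, C9, O5. C2 is a ketone carbon: it holds O1 by a double bond, carries a phenyl ring with two fluorine atoms, both meta to the point of attachment, and is joined to C7 by a single bond. C7 bears one hydrogen and is joined to C9 by a double bond. C9 carries a methyl group and O5. O5 is the ester oxygen, singly bonded to both C9 and C3. C3 is the acetyl carbon: besides O5 it holds its own carbonyl oxygen and a methyl group. As drawn, O5 and C2 stand on the same side of the C7-C9 double bond.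

Along the chain, O1-C2 drops to a single bond, C2-C7 rises to a double bond, C7-C9 drops to a single bond and C9-O5 rises to a double bond. The product carries the acetyl group on O1, the new ester oxygen between C2 and C3. C2 bears that oxygen, the difluorophenyl ring and the double bond to C7, and C9 is a ketone carbon with O5 and its methyl group. O1 and C9 stand on the same side of the C2-C7 double bond.

The geometries come from B3LYP-D3(BJ)/def2-SVP; the barriers, electronic energies in the gas phase, count from the reactant at its lowest located minimum. Between B3LYP-D3(BJ)/def2-SVP and B3LYP-D3(BJ)/def2-TZVP this step's barrier moves by -0.3 kcal/mol: from 12.2 kcal/mol to 11.9 kcal/mol. Of its class 160 steps are computed alike: for them that move has a median of -0.1 kcal/mol, and eight of ten lie between -0.5 kcal/mol and +0.7 kcal/mol: this step lies inside that span. The class's median move, -0.1 kcal/mol, is small: what counts on a next step of this class computed alike is the allowance: the barrier at B3LYP-D3(BJ)/def2-SVP with the median added came within 0.8 kcal/mol of the barrier at B3LYP-D3(BJ)/def2-TZVP in eight of ten or more of these steps. For this step too the sum came within the allowance: 12.1 kcal/mol, 0.2 kcal/mol from its barrier at B3LYP-D3(BJ)/def2-TZVP.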